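Read as drawn, `N#C[C:12]1([NH2:14])C[N:4]1O.[CH2:7]=[CH2:5]>>[H]/[N:14]=[C:12](/C#N)C[N:4](O)[CH2:5][CH3:7]` is the first reaction of this discussion, and `C[C:2]1(O)N[C:8]1=O.O=[C:13]=[NH:9]>>C[C:2]1(O)N[C:8](=O)[NH:9][C:13]1=O` is the second reaction. In which order do the barriers of the aziridine opening with ethene and of the aziridinone enlargement with isocyanic acid stand in electronic energy, and is it the same order in free energy?

The first reaction starts from an aziridine. Its three-membered ring holds C12, a methylene carbon and N4. N4 carries a hydroxyl group. C12 carries a cyano group and an amino group; the amino nitrogen is N14, and H14 is one of its hydrogens. Further hydrogens sit on the ring methylene carbon and on the hydroxyl oxygen. Ethene brings C5 and C7, joined by a double bond, each with its own hydrogens.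

On the ethene side, C5-N4 forms and C7-H14 forms. On the aziridine side, N4-C12 breaks, which opens the ring, and N14-H14 breaks. C12-N14 rises to a double bond, and C5-C7 drops to a single bond. At the transition state the reacting atoms H14, N14, C12, N4, C5 and C7 form a ring of six atoms. What stands at the end is an open chain. C12 is now an imine carbon, still bearing the cyano group, and N14 keeps one hydrogen. The former ring methylene carbon links C12 to N4. N4 keeps its hydroxyl group and has gained an ethyl group, built from C5 and C7, with the former H14 on C7.

The second reaction starts from an aziridinone. Its three-membered ring holds C2, a nitrogen bearing a hydrogen, and the carbonyl carbon C8. C2 carries a methyl group and a hydroxyl group, and the hydrogens of this molecule sit on those two groups and on the ring nitrogen. Isocyanic acid brings N9, with its hydrogen, and C13, which holds a double bond to N9 and a double bond to oxygen.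

C2-C13 forms and N9-C8 forms. C2-C8 breaks, and N9-C13 drops to a single bond. At the transition state C2, C8, N9 and C13 form a ring of four atoms. What stands at the end is a five-membered ring of C2, the ring nitrogen, C8, N9 and C13, a hydantoin. C8 and C13 are its carbonyl carbons, C2 keeps the methyl and hydroxyl groups, and N9 keeps its hydrogen.

Side by side, the drawings share a feature: each three-membered ring is lost. The first reaction opens its ring to a chain, and the second reaction enlarges its ring. The ring bond that goes is a carbon-nitrogen bond in the first reaction and a carbon-carbon bond in the second reaction. Each drawing holds a hydroxyl group that comes through untouched, on the ring nitrogen in the first reaction and on a ring carbon in the second reaction. The cyano group appears in the first reaction alone, the carbonyl groups of the aziridinone and of isocyanic acid in the second reaction alone. The double bond of ethene is spent in the first reaction, and the double bond between carbon and nitrogen in isocyanic acid is spent in the second reaction. The product of the first reaction holds a new double bond between carbon and nitrogen and no ring, and the product of the second reaction holds a ring with two nitrogens. In the first drawing a hydrogen changes its atom; in the second drawing every hydrogen stays where it is.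

Aziridine and aziridinone are set beside each other on clear terms: in the first reaction a hydrogen is among the atoms whose bonds form or break, in the second reaction none is; both start from two molecules and end as one; the two are paired because their electronic barriers lie within 5.0 kcal/mol, their heavy atoms within three, they share no molecule and are not of one class.

All barriers here stand at ωB97M-V/def2-TZVP on geometries from B3LYP-D3(BJ)/def2-SVP in the gas phase; each barrier is counted from the separated molecules. A frequency calculation at B3LYP-D3(BJ)/def2-SVP gives the zero-point and thermal terms; the temperature is 298.15 K.

The barrier of the first reaction, kind by kind, in kcal/mol: 47.8 (electronic energy), 47.1 (with zero-point energy), 45.9 (enthalpy), 58.5 (free energy, harmonic, 1 atm), 56.7 (free energy, low modes after Grimme, 1 M). For the second reaction, in kcal/mol: 46.2 in electronic energy, 47.9 with zero-point energy, 46.8 as an enthalpy, 59.9 as a free energy (harmonic, 1 atm), 58.2 as a free energy (low modes after Grimme, 1 M). At 298.15 K a move of the standard state from 1 atm to 1 M takes 1.9 kcal/mol (RT ln 24.46) off both free-energy barriers: two molecules become one saddle point in each reaction. Apart from the standard state, the last step moves the first reaction's barrier by +0.1 and the second's by +0.2 kcal/mol: the low modes' treatment after Grimme.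

In electronic energy the first reaction's barrier is the higher by 1.6 kcal/mol; in free energy (low modes after Grimme, 1 M) the second reaction's is, by 1.5 kcal/mol: the order has turned round. Zero-point energy changes the first reaction's barrier less the second's by -2.4, the step to enthalpy by -0.1, the step to free energy by -0.5 and the last step by -0.1 kcal/mol; a plus raises the first reaction's barrier against the second's. The largest of the four parts is that of zero-point energy; in 57 of every 100 pairs of this kind (a hydrogen at the changing bonds in one reaction alone; both from two molecules to one) chosen as this one is, computed alike, in which one step leads at all, the same step leads. With zero-point energy the first reaction's barrier changes by -0.7 and the second reaction's by +1.7 kcal/mol: the lower step is the first reaction's.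

The N14-H14 bond sits in the amino group on C12, the ring carbon that also carries the cyano group. Counted off the drawings, the first reaction has nine bonds to hydrogen at its start and the second six. Above 2,500 cm-1 the first reaction has nine modes in the two separate molecules and eight at the saddle point, the second six and six; in both the first count equals the number of bonds to hydrogen atoms; the first reaction has one such mode fewer at its saddle point and one bond to hydrogen that breaks, N14-H14; the second reaction has none fewer and none that breaks. Of the two zero-point steps the modes above 2,500 cm-1 give -5.4 in the first reaction and -0.7 kcal/mol in the second, the lower in the first reaction; all other modes together give +4.7 in the first and +2.4 kcal/mol in the second. The zero-point step is the lower where a hydrogen is among the atoms whose bonds form or break, as in 67 of 100 pairs of this kind; here every pair of the kind is counted, whichever step leads, and only the two zero-point steps are compared. Stretches of bonds to hydrogen make up the modes above 2,500 cm-1; the first reaction's saddle point has one such stretch fewer than the two separate molecules, that of the bond to hydrogen that breaks, and that stretch's zero-point energy comes off the barrier; the modes above 2,500 cm-1 put 4.7 kcal/mol between the two zero-point steps, and all other modes together close 2.3 kcal/mol of that gap again.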